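Which groups sit on the reacting atoms of `C[C:7](=O)[O:4]/[CH:1]=[CH:6]\[CH:2]=[N:3]\c1cccc([N+](=O)[O-])c1>>C[C:7](=O)[N:3](c1cccc([N+](=O)[O-])c1)/[CH:2]=[CH:6]\[CH:1]=[O:4]`? On the left O4 carries an acetyl group, bonded through its carbonyl carbon C7, and N3 carries a phenyl ring with a nitro group meta to the nitrogen.

The step drawn here, read from left to right, is a 1,5-shift of an acyl group from oxygen to nitrogen.

What is the molecule on the left? It is an enol ester and an imine in one molecule. O4 is the ester's single-bonded oxygen, and it stands on C1, one end of the carbon-carbon double bond C1-C6. N3 is the imine nitrogen, double-bonded to C2. A chain of five atoms, O4, C1, C6, C2 and N3, joins the two reacting ends, and C7 stands outside it.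

What is the molecule on the right? It is an amide and an aldehyde in one molecule, made of the same atoms as the molecule on the left. C7 is the carbonyl carbon of the amide, N3 is the amide nitrogen and bears no hydrogen, and O4 is the aldehyde oxygen on C1.

Which bonds are new and which are gone? N3-C7 forms, and O4-C7 breaks.

What becomes of the chain between O4 and N3? C1-O4 rises to a double bond and C6-C1 drops to a single bond. C2-C6 rises to a double bond and N3-C2 drops to a single bond.

In this class one molecule becomes another; the geometries, the harmonic frequencies and the energies all come from one level, B3LYP-D3(BJ)/def2-SVP in the gas phase; for both reaction energies the reactant side's energy is taken off the product side's: a difference between the reactant and the product, each at its lowest located minimum; free energies are for ideal gases at 298.15 K, each species at 1 atm.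

This step's reaction energy: -2.3 kcal/mol in electronic energy, -1.4 kcal/mol in free energy; the correction is +0.9 kcal/mol.

By itself the entropy term is +0.7 kcal/mol: no molecule is gained or lost, so little free motion is traded for vibration or back; zero-point energy and thermal enthalpy make up the other +0.2 kcal/mol of the correction.

Class aside, over 14,077 computed steps in which one molecule becomes another, none larger than 26 non-hydrogen atoms, around a median of 0.0 kcal/mol, four in five of the corrections lie from -1.7 kcal/mol to +2.8 kcal/mol; for any such step of a class not counted here the electronic reaction energy stands as the estimate; margin 2.8 kcal/mol.

Narrowed to this class (156 counted steps) the median correction is +1.4 kcal/mol and four in five fall between +0.5 kcal/mol and +2.4 kcal/mol; this step's own correction lies inside that range.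

Knowing the class sharpens the estimate: add 1.4 kcal/mol to the electronic reaction energy of a further step to reach the one in free energy, margin 1.0 kcal/mol (how far that range reaches from its median); it is the correction's spread that the margin measures: how accurate the reaction energy is at this level is another matter.

On this step the coarser rule adds nothing: -2.3 kcal/mol against -1.4 kcal/mol computed, 0.9 kcal/mol apart, inside the coarser rule's margin of 2.8 kcal/mol.

The class's rule on this step: -2.3 kcal/mol plus 1.4 kcal/mol gives -0.9 kcal/mol, 0.5 kcal/mol from the computed -1.4 kcal/mol, inside the class's margin of 1.0 kcal/mol; here the class's rule comes nearer.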